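On the board, look at what sits on the reacting atoms in `CCOC(=O)[N-:2]/[N+:6](C)=[N:1]/C.C[CH:4]=[CH2:5]>>CCOC(=O)[N:2]1[N:6](C)[N:1](C)[CH2:5][C@@H:4]1C`. N2 carries the formal negative charge and the ethoxycarbonyl group. N6, in the middle, carries the formal positive charge and a methyl group, and N1, at the other end, carries a methyl group too. On the alkene, C4 bears a methyl group and C5 is the bare methylene end.

As drawn, from left to right, this step is a 1,3-dipolar cycloaddition of an azimine to an alkene.

Partner A is `CCOC(=O)[N-:2]/[N+:6](C)=[N:1]/C`, which bears N1, N2 and N6, and partner B is `[CH2:5]=[CH:4]C`, which bears C4 and C5.

Two bonds have to form, N1-C5 and N2-C4. The product as drawn has a five-membered ring with three nitrogens in a row. N1-N6, drawn double on the left, drops to a single bond, and so does C5-C4.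

What should we expect from the structures alone? The forecaster argued that the ethoxycarbonyl group on N2 would pull charge out of the dipole and leave it a modest nucleophile toward a simple alkene. The forecaster reasoned that the alkene had no activating group of its own. The forecaster judged the height of the barrier from those two features. For the two new bonds, N1 should be the more nucleophilic nitrogen, and C5 should be the natural point of first contact. N2 should be deactivated by its ethoxycarbonyl group, and C4 should be less electron-rich. Both substituents at that end would also get in the way of the approach. The forecaster concluded that N1-C5 would be shorter and further along at the transition state, and that N2-C4 would lag.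

Now we turn to the calculation. The path has a single stage. The optimised structure at the saddle point has N1-C5 at 2.12 Å and N2-C4 at 2.16 Å at the transition state. The forecast of 2.10 Å for N1-C5 came out 0.02 Å too short, which counts as a hit. Turning to the contact at the methyl-bearing carbon, the forecast of 2.35 Å for N2-C4 came out 0.19 Å too long.

Distances alone leave us wanting bond orders, so we fix the terms: bond orders are Wiberg bond orders in the IAO basis and charges are IAO charges, at B3LYP-D3(BJ)/def2-SVP. How far has each new bond come? N1-C5 stands at 39% of its change in bond order at the transition state, and N2-C4 stands at 34% of its change in bond order. The blind forecast that N1-C5 would be further along than N2-C4 at the transition state does not hold: at the transition state, N1-C5 and N2-C4 are about equally far along. Across the old double bonds we find N1-N6 with a bond order of 1.34 at the transition state and C5-C4 with a bond order of 1.50. Overall, on average the two forming bonds stand at 37% of their change in bond order, and this is an early transition state.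

Which partner gives electrons? Partner B has given up 0.08 e of charge at the transition state, and partner A has taken up 0.08 e of charge at the transition state. Before we talk about energies, one convention: barriers are counted from the complex of the two partners; unless something else is named they are given in free energy (harmonic, 1 atm), in the gas phase, at M06-2X/def2-TZVP//B3LYP-D3(BJ)/def2-SVP. The frontier orbitals speak to the same question: the gap from the HOMO of partner B to the LUMO of partner A at B3LYP-D3(BJ)/def2-SVP, 5.0 eV, is smaller than the gap from the HOMO of partner A to the LUMO of partner B at B3LYP-D3(BJ)/def2-SVP, 6.9 eV.

What does it cost to bend each partner into its shape at the saddle point? The electronic distortion energy of partner B at B3LYP-D3(BJ)/def2-SVP in the gas phase, 8.1 kcal/mol, is smaller than that of partner A, 9.6 kcal/mol. The two bent partners then meet with an electronic interaction energy of -13.6 kcal/mol between the two distorted partners at the transition state at B3LYP-D3(BJ)/def2-SVP in the gas phase.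

How high is the step, then? The calculation arrives at a 21.8 kcal/mol barrier in free energy (harmonic, 1 atm) above the complex of the two partners at M06-2X/def2-TZVP//B3LYP-D3(BJ)/def2-SVP in the gas phase. The blind forecast of 23.0 kcal/mol for the barrier in free energy (harmonic, 1 atm) above the complex of the two partners at M06-2X/def2-TZVP//B3LYP-D3(BJ)/def2-SVP in the gas phase came out 1.2 kcal/mol too high, which counts as a hit.

And where does the step end? The ring closes with a reaction energy of -27.5 kcal/mol in free energy (harmonic, 1 atm) between the minima at the two ends of the path at M06-2X/def2-TZVP//B3LYP-D3(BJ)/def2-SVP in the gas phase.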